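What had the forecaster to go on? It saw the structures, the bonds that change, the level and the medium, and nothing that the calculation found: no energy, no length, no bond order. The reaction as drawn is `[H]/N=[C:8](/C)[CH2:9][N:4]=[O:2]>>[H]/N=[C:8](/C)[N+:4]([O-:2])=[CH2:9]`. The drawing says this much. In the reactant, C8 carries a methyl group and an imine nitrogen and is bonded to C9, and C9 is bonded to N4, which has a double bond to O2. In the product, C8 sits on N4, N4 bears a formal positive charge and a double bond to C9, and O2 bears a formal negative charge. So C8-N4 forms and C9-C8 breaks, while N4-O2 drops to a single bond and C9-N4 rises to a double bond.

The drawing leaves open how this happens and at what cost. The forecaster pictured a shift of C8 across the C9-N4 bond. It reasoned that the lone pair on N4 would attack C8 while C9-C8 lengthened. The transition state was thought to be a three-membered ring of C8, C9 and N4. The forecaster argued that the imine nitrogen would make C8 a willing acceptor of that lone pair. The forecaster judged that breaking a full carbon-carbon single bond through a bridged three-centre arrangement would be costly all the same. It concluded that this cost would set the height of the barrier. The forecaster expected a step that runs downhill and a central transition state. The forecaster expected C8-N4 to be still long there and C9-C8 to be stretched well beyond its normal length.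

All of that needs checking, one item at a time. Is there a single saddle point between the two ends? The calculation locates a transition state with a single imaginary frequency of 645i cm-1. The path runs in one stage.

What does the step cost, then? Unless something else is named, an energy here is an electronic energy at M06-2X/def2-TZVP on geometries from B3LYP-D3(BJ)/def2-SVP in the gas phase, and a barrier is counted from the minimum at the reactant end of the path. The balance of the step stands at a -3.7 kcal/mol reaction energy in electronic energy between the minima at the two ends of the path at M06-2X/def2-TZVP//B3LYP-D3(BJ)/def2-SVP in the gas phase. The climb itself comes out as a barrier of 44.9 kcal/mol in electronic energy above the minimum at the reactant end of the path at M06-2X/def2-TZVP//B3LYP-D3(BJ)/def2-SVP in the gas phase. The blind forecast of 35.0 kcal/mol for the barrier in electronic energy above the minimum at the reactant end of the path at M06-2X/def2-TZVP//B3LYP-D3(BJ)/def2-SVP in the gas phase was 9.9 kcal/mol too low.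

Next comes the geometry of the saddle point, starting with the bond being made. The optimised structure has C8-N4 at 1.95 Å at the transition state, against C8-N4 at 1.50 Å at the product end of the path. The blind forecast of 2.00 Å for C8-N4 at the transition state was 0.05 Å too long, which counts as a hit.

The bond that has to break needs its own reference point. Its two values are C9-C8 at 1.53 Å at the reactant end of the path and C9-C8 at 2.10 Å at the transition state. The forecast of 1.88 Å for C9-C8 was 0.22 Å too short.

Which of the two bonds carries the motion across the saddle point? C8-N4 makes up 42% of the stretching of the two forming and breaking bonds in the imaginary mode, and C9-C8 makes up 58% of the stretching of the two forming and breaking bonds in the imaginary mode.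

Distances alone leave the electrons out of the account, so a second measure is needed. The bond orders are of Wiberg's kind, in the IAO basis and the charges are IAO charges, at B3LYP-D3(BJ)/def2-SVP. Does charge shift on the three atoms at the centre of the change? At N4 the calculation pairs N4 with a charge of 0.09 e at the reactant end of the path with N4 with a charge of 0.08 e at the transition state. At C8 the pair is C8 with a charge of 0.19 e at the reactant end of the path and C8 with a charge of 0.26 e at the transition state. At C9 it is C9 with a charge of -0.21 e at the reactant end of the path and C9 with a charge of -0.20 e at the transition state.

What remains is the question of where the saddle point stands between the two ends. The computed structure has a bond order of 0.34 for C8-N4 and a bond order of 0.37 for C9-C8. For the bonds from N4 to O2 and to C9, the values are a bond order of 1.52 for N4-O2 and a bond order of 1.35 for C9-N4. C8-N4 stands at 38% of its change in bond order, and C9-C8 stands at 62% of its change in bond order. C9-C8 is further along than C8-N4 at the transition state. On average the two forming and breaking bonds stand at 50% of their change in bond order at the transition state. The blind forecast that the transition state would be central holds: the transition state is central.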